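On the board we have `C1(c2ccccc2)[C@@H](CC[N:1](CC)CC)[C@@H](c2ccc(cc2)Cl)N(N=1)C.[CH3:4][Cl:3]>>c1cc(ccc1)C1[C@H]([C@@H](c2ccc(cc2)Cl)N(N=1)C)CC[N+:1](CC)([CH3:4])CC.[Cl-:3]`. The forecaster's first thought is that two neutral partners should give a separated ion pair. As drawn, the step is an SN2 attack on an alkyl halide by a tertiary amine.

Let us read the drawing. C4 is the methyl carbon and Cl3 is its chlorine. N1 carries two ethyl groups and a chain of two carbons. The ring at the end of that chain has five atoms, two of them nitrogen, and it bears a phenyl group and a chlorophenyl group. N1-C4 forms and C4-Cl3 breaks.

Now we follow the forecaster's reasoning on the board. The forecaster reasoned that nothing around the pair would stabilise those charges. It reasoned that the three alkyl groups on the nitrogen should spread positive charge and lower the barrier relative to a small amine. The forecaster thought the two ethyl groups and the chain should give some of that back by hindering the approach. The large polarisable ring system might help with the growing dipole. Chloride was thought to be a mediocre leaving group here. The forecaster concluded that these effects should set one figure for the barrier.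

On the lengths, the forecaster expected the carbon-chlorine bond to be strongly stretched as chloride takes on negative charge. The forecaster expected N1-C4 to remain clearly longer than in the product. The hindered approach to the tertiary nitrogen should keep that distance a bit longer than for a small amine.

Now we ask the calculation. Geometries and energies were taken from the neural network potential OrbMol v2. The scale is gas-phase electronic energy, from the complex of both partners, except where stated.

How high is the climb? We read a barrier that comes to 26.8 kcal/mol. The blind forecast of 26.0 kcal/mol for the barrier lies 0.8 kcal/mol under the calculated value. One starting conformer stands behind the barrier.

Next we draw the breaking bond, C4-Cl3. On the reactant side we find a C4-Cl3 separation of 1.79 Å in the path's first minimum, and the saddle point shows C4-Cl3 of length 2.33 Å at the transition state. The forecast of 2.40 Å for C4-Cl3 is 0.07 Å longer than the calculated value.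

Let us stay at the saddle point and write down what the two bonds look like there. GFN2-xTB supplied both the charges and the Wiberg bond orders. The optimised structure carries a C4-Cl3 bond order of 0.50 at the saddle and an N1-C4 bond order of 0.42. Across the two partners, the substrate has given up charge at the saddle point, and the chloromethane has taken up charge at the saddle point.

That leaves the new bond. In the product we have N1-C4 measuring 1.50 Å at the path's end, and the saddle point has N1-C4 at 1.95 Å at the saddle. For this distance, the forecast of 2.00 Å for N1-C4 is 0.05 Å longer than the calculated value. The potential was trained to match ωB97M-V with def2-TZVPD.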